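At the reactant end of the path stand two separate molecules, with the atoms that react carrying labels: `CC/[CH:3]=[N+:5](/C)[O-:4].CS(=O)(=O)[C:1](C)=[CH2:6]>>CC[C@@H:3]1[N:5](C)[O:4][C@:1](C)(S(C)(=O)=O)[CH2:6]1`.

As drawn, from left to right, this step is a 1,3-dipolar cycloaddition of a nitrone to an alkene.

In the nitrone, C3 carries an ethyl group and one hydrogen and is double-bonded to N5. N5 carries a methyl group and a formal positive charge, and it is single-bonded to O4, which carries the formal negative charge. In the alkene, C1 carries a methyl group and the methylsulfonyl group and is double-bonded to C6, a methylene end. The sulfur of the methylsulfonyl group stays bonded to C1 on both sides of the arrow.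

The drawing of the product names the changes. C3-C6 forms, and O4-C1 forms. C3-N5 drops to a single bond, and C6-C1 drops to a single bond. Neither reactant holds a ring, and the product holds one: C3, N5, O4, C1 and C6 make up a five-membered ring. C3 and C1 both stand as stereocentres in the product as drawn.

How high the path goes and where its transition state lies are open, and C3-C6 and O4-C1 are the bonds to watch. The setting, unless another is named: electronic energy, B3LYP-D3(BJ)/def2-SVP, the gas phase, with a barrier measured from the complex of the two partners. The bond orders are of Wiberg's kind, in the IAO basis.

Where do C3 and C6, and O4 and C1, stand on the way to the transition state? Once 24% of the stretch of the path in which the bonds change lies behind, the electronic energy at B3LYP-D3(BJ)/def2-SVP in the gas phase has come to 10.3 kcal/mol above the complex of the two partners; C3-C6 measures 2.46 Å (bond order 0.14), O4-C1 measures 2.40 Å (0.12).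

Where does the transition state lie? The transition state is reached at 49% of the stretch of the path in which the bonds change.

How high is it? The computed answer is a barrier of 14.9 kcal/mol above the complex of the two partners, in electronic energy at B3LYP-D3(BJ)/def2-SVP in the gas phase. Beside it stands a barrier of 18.9 kcal/mol above the complex of the two partners, in electronic energy at ωB97M-V/def2-TZVP//B3LYP-D3(BJ)/def2-SVP in the gas phase. At the transition state the reacting atoms form a ring of five atoms, and the shape is exo, with the methylsulfonyl group as reference.

How far have C3-C6 and O4-C1 come there, in bond order? The two forming bonds have made 39% of their change in bond order at the transition state, on average: by that measure (under 40% early, over 60% late) it is early; where it lies on the way, in per cent of the stretch, is another measure. Along the path the bonds change in one stage.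

What do C3-C6 and O4-C1 measure at the next point of the path? Once 50% of the stretch of the path in which the bonds change lies behind, the electronic energy at B3LYP-D3(BJ)/def2-SVP in the gas phase has come to 14.9 kcal/mol above the complex of the two partners; C3-C6 measures 2.10 Å (bond order 0.46), O4-C1 measures 2.15 Å (0.33). At 50% of that stretch the path is not yet at its end: the energy there lies 36.2 kcal/mol above the minimum at the product end of the path. The calculation gives a -21.3 kcal/mol reaction energy between the minima at the two ends of the path, in electronic energy at B3LYP-D3(BJ)/def2-SVP in the gas phase.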